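Let us put the step on the board: `[CH:2]#[N+:1][NH-:8].C[C:4](C)=[CH:9]C1CC1>>C[C:4]1(C)[NH:8][N:1]=[CH:2][C@@H:9]1C1CC1`. Start with the molecule that holds the two nitrogens. C2 carries one hydrogen and a triple bond to N1; N1 bears the positive formal charge; N8, next to it, bears the negative formal charge and one hydrogen. Now the other molecule. C4 carries two methyl groups, C9 carries one hydrogen and a cyclopropyl ring, and a double bond joins C4 to C9. C2 and N8 stand at the two ends of their chain, C4 and C9 at the two ends of the double bond. As drawn, C2-C9 forms, N8-C4 forms, and C9-C4 drops to a single bond. In the product N1 is joined to C2 by a double bond, and C2 and N8 each keep their hydrogen. The product is a five-membered ring with both methyl groups on one carbon and the cyclopropyl ring on the carbon next to it, and it carries no formal charges.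

As drawn, from left to right, this step is a 1,3-dipolar cycloaddition of a nitrile imine to an alkene.

We fix our terms for the walk along the path. Here the level is B3LYP-D3(BJ)/def2-SVP in the gas phase, energies are told in electronic energy and a barrier is measured from the complex of the two partners, save where something else is named. Throughout, bond orders are Wiberg bond orders in the IAO basis. Along the path the bonds change in one stage.

Our eyes go to the two pairs of atoms that have to bond, C2 with C9 and N8 with C4: 2% of the way along the stretch of the path in which the bonds change, the electronic energy at B3LYP-D3(BJ)/def2-SVP in the gas phase lies 8.6 kcal/mol above the complex of the two partners; C2-C9 measures 2.62 Å (bond order 0.06), N8-C4 measures 2.72 Å (0.05).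

Where on the path does the transition state lie? 29% of the stretch of the path in which the bonds change lies before the transition state. How high does it stand? The calculation finds a barrier of 13.1 kcal/mol at B3LYP-D3(BJ)/def2-SVP in the gas phase, in electronic energy, above the complex of the two partners. Beside it stands a barrier of 14.9 kcal/mol at ωB97M-V/def2-TZVP//B3LYP-D3(BJ)/def2-SVP in the gas phase, in electronic energy, above the complex of the two partners. How much of their change in bond order have the two forming bonds made at the transition state? At the transition state the two forming bonds stand, on average, at 24% of their change in bond order; under 40% counts as early and over 60% as late, so it is early; the per cent of the stretch measures something else, the place on the way.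

Now we go on along the path and look again at C2 with C9 and N8 with C4: 73% of the way along the stretch of the path in which the bonds change, the electronic energy at B3LYP-D3(BJ)/def2-SVP in the gas phase lies 16.4 kcal/mol below the complex of the two partners; C2-C9 measures 1.70 Å (bond order 0.87), N8-C4 measures 2.05 Å (0.67).

From the point at 73% of that stretch the energy has 38.9 kcal/mol yet to fall to the minimum at the product end of the path. The step has a -55.3 kcal/mol reaction energy at B3LYP-D3(BJ)/def2-SVP in the gas phase, in electronic energy, between the minima at the two ends of the path.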